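The question is how high the barriers of the four cycloaddition paths open to a methoxy-substituted furan and an aldehyde are, and what sets their transition states apart.

The furan is `CO[c:2]1[cH:3][cH:9]o[cH:4]1`. Its methoxy group sits on C2. C2 is bonded to C4 and to C3, and C3 is bonded to C9. C4 and C9 each stand next to the ring oxygen, and these two carbons are the reacting ends of the furan. C4 has the methoxy-bearing carbon as its neighbour; C9 has C3, which bears hydrogen. The aldehyde is `c1coc(C[CH:5]=[O:8])n1`. Its carbonyl carbon C5 carries hydrogen and a methylene group, and that methylene group leads to an oxazole ring. O8 is the carbonyl oxygen.

Two bonds form on every path, one to C5 and one to O8. The two ends of the furan can take these partners in two ways. On the para paths C9-C5 and C4-O8 form, as drawn for the exo para path: `CO[c:2]1[cH:3][cH:9]o[cH:4]1.c1coc(C[CH:5]=[O:8])n1>>CO[C:2]1=[CH:3][C@H:9]2O[C@@H:4]1[O:8][C@@H:5]2Cc1ncco1`. On the meta paths C4-C5 and C9-O8 form, as drawn for the exo meta path: `CO[c:2]1[cH:3][cH:9]o[cH:4]1.c1coc(C[CH:5]=[O:8])n1>>CO[C:2]1=[CH:3][C@H:9]2O[C@@H:4]1[C@H:5](Cc1ncco1)[O:8]2`. Each pairing comes in an exo and an endo form, which gives four paths: exo para, endo para, endo meta and exo meta. The two forms of a pairing make the same bonds and differ in the stereochemistry of the product. On each path the reacting atoms form a ring of six atoms at the transition state. In every product C5-O8 drops to a single bond, C2-C3 rises to a double bond, and C9-C3 and C2-C4 drop to single bonds.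

The forecaster reasoned that the methoxy group would make the furan behave as an enol ether with C4 as its nucleophilic end. It reasoned that C5 should be the electrophilic end of the carbonyl group and that O8 should be its nucleophilic end. The forecaster expected that joining C4 to C5 and C9 to O8 would be the best-matched pairing. The para pairing would put O8 on C4 and C5 on the less activated C9, and the forecaster argued that this inverted polarity would cost barrier height. The forecaster expected that both meta paths would lie below both para paths. For exo and endo, the forecaster reasoned that the methylene linker would give the endo form little extra stabilisation. It argued that repulsion between the side chain and the furan ring would count against endo in each pairing. It expected that this gap would be smaller than the gap between meta and para. The forecaster expected that the barriers would rise from exo meta through endo meta and exo para to endo para.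

The setting, unless another is named: electronic energy, ωB97M-V/def2-TZVP//B3LYP-D3(BJ)/def2-SVP, the gas phase, with a barrier measured from the separated molecules. On the sequence of the four barriers, the blind forecast that the barriers would rise in the order the exo meta path, the endo meta path, the exo para path and the endo para path does not hold: in rising order of the barrier in electronic energy above the separated molecules at ωB97M-V/def2-TZVP//B3LYP-D3(BJ)/def2-SVP in the gas phase: the exo meta path, 15.7 kcal/mol; the endo meta path, 17.2 kcal/mol; the endo para path, 21.1 kcal/mol; the exo para path, 22.8 kcal/mol.

The transition states come next, with the two new bonds of each. The charges are IAO charges and the bond orders are of Wiberg's kind, in the IAO basis, at B3LYP-D3(BJ)/def2-SVP. On the exo meta path the optimised structure has C4-C5 at 1.80 Å and C9-O8 at 2.08 Å at the transition state of the exo meta path. The endo meta path shows C4-C5 at 1.82 Å and C9-O8 at 2.06 Å at the transition state of the endo meta path. The endo para path has C9-C5 at 1.84 Å and C4-O8 at 2.03 Å at the transition state of the endo para path. The exo para path has C9-C5 at 1.86 Å and C4-O8 at 2.04 Å at the transition state of the exo para path.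

Now the two meta paths side by side. The exo meta path is favoured over the endo meta path, of the paths computed. For this pair, the barrier in electronic energy above the separated molecules at ωB97M-V/def2-TZVP//B3LYP-D3(BJ)/def2-SVP in the gas phase of the endo meta path lies 1.5 kcal/mol above that of the exo meta path. Across the two pairings, the barrier in electronic energy above the separated molecules at ωB97M-V/def2-TZVP//B3LYP-D3(BJ)/def2-SVP in the gas phase of the endo para path lies 5.4 kcal/mol above that of the exo meta path. Within the exo forms, the barrier in electronic energy above the separated molecules at ωB97M-V/def2-TZVP//B3LYP-D3(BJ)/def2-SVP in the gas phase of the exo para path lies 7.1 kcal/mol above that of the exo meta path.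

How far has each new bond come at its transition state? On the meta side, C4-C5 is further along than C9-O8 at the transition state of the exo meta path, and C4-C5 is further along than C9-O8 at the transition state of the endo meta path. On the para side, C9-C5 is further along than C4-O8 at the transition state of the endo para path, and at the transition state of the exo para path, C4-O8 is less advanced than C9-C5. The transition state is central in all four paths.

The charges set the two pairings side by side. The exo meta path carries -0.01 e on C4 at the transition state of the exo meta path, 0.18 e on C9 and -0.53 e on O8. The endo meta path carries -0.01 e on C4 at the transition state of the endo meta path, 0.18 e on C9 and -0.52 e on O8. The exo para path carries 0.04 e on C9 at the transition state of the exo para path, 0.13 e on C4 and -0.50 e on O8. The endo para path carries 0.04 e on C9 at the transition state of the endo para path, 0.13 e on C4 and -0.50 e on O8.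

Last come the products of the four paths. In rising order of the reaction energy in electronic energy between the separate, relaxed molecules of the two sides at ωB97M-V/def2-TZVP//B3LYP-D3(BJ)/def2-SVP in the gas phase: the endo meta path, -7.5 kcal/mol, and the exo para path, -7.4 kcal/mol, and the exo meta path, -7.2 kcal/mol, and the endo para path, -6.5 kcal/mol, about the same.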